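The forecaster had the structures, the bonds that change, the level of theory, the medium and the question in front of it; it had no number from the calculation. So these notes start where it started, with the drawing: `COC(=O)C[CH2:9][C:5](=[O:1])[N-:3][Br:4]>>COC(=O)C[CH2:9][N:3]=[C:5]=[O:1].[Br-:4]`. The step drawn here, read from left to right, is a Hofmann rearrangement of an N-haloamide anion to an isocyanate and a halide ion.

Reading the left side: N3 carries the formal negative charge and is bonded to both Br4 and the carbonyl carbon C5. C5 also holds O1 and the chain carbon C9. C9 is a methylene carbon, and the next carbon along the chain carries the methyl ester group. Reading the right side: N3 now sits between C9 and C5, C5 is doubly bonded to both N3 and O1, and the bromine has left as a free anion. That makes three drawn changes: C9-N3 forms, C9-C5 breaks and N3-Br4 breaks. C5-N3 rises to a double bond.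

The forecaster pictured one transition state with C9 bridging C5 and N3 while the bromine leaves. It reasoned that the loss of bromide would pull the shift along. The forecaster thought a primary carbon would migrate less readily than a tertiary or aryl group, and it reasoned that the ester group down the chain should make C9 slightly poorer still. The forecaster expected charge moving onto the bromine and stabilisation by the continuum to help, and it judged a barrier height from that balance. The forecaster expected C9-N3 to be partly made at the transition state and guessed a distance for it. It expected N3-Br4 to be stretched from its starting length and guessed a distance for that bond too. The forecaster reasoned that bond breaking and bond forming would be balanced, with C9 about midway between its old and new partners, and it concluded that the transition state should be central.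

Now the calculation, energies to begin with. Energies are given in electronic energy at PBE0-D3(BJ)/def2-TZVP//B3LYP-D3(BJ)/ma-def2-SVP (with p functions on hydrogen) in a conductor-like polarizable continuum model of water, unless something else is named, and a barrier is counted from the reactant at its lowest located minimum; the geometries were optimised in that medium too. The overall step carries a -36.8 kcal/mol reaction energy in electronic energy between the separate, relaxed molecules of the two sides at PBE0-D3(BJ)/def2-TZVP//B3LYP-D3(BJ)/ma-def2-SVP (with p functions on hydrogen) in a conductor-like polarizable continuum model of water. The climb to the saddle point comes out as a barrier of 19.6 kcal/mol in electronic energy above the reactant at its lowest located minimum at PBE0-D3(BJ)/def2-TZVP//B3LYP-D3(BJ)/ma-def2-SVP (with p functions on hydrogen) in a conductor-like polarizable continuum model of water. The blind forecast of 22.0 kcal/mol for the barrier in electronic energy above the reactant at its lowest located minimum at PBE0-D3(BJ)/def2-TZVP//B3LYP-D3(BJ)/ma-def2-SVP (with p functions on hydrogen) in a conductor-like polarizable continuum model of water came out 2.4 kcal/mol too high.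

Next the geometry and the bonding. The bond orders are of Wiberg's kind, in the IAO basis and the charges are IAO charges, at B3LYP-D3(BJ)/ma-def2-SVP (with p functions on hydrogen). Take the forming bond. The optimised structure has a C9-N3 distance of 2.06 Å at the transition state, and the path ends with a C9-N3 distance of 1.45 Å at the product end of the path. The blind forecast of 2.05 Å for C9-N3 at the transition state came out 0.01 Å too short, which counts as a hit.

The bond to the carbonyl carbon comes next, with a C9-C5 distance of 1.54 Å at the reactant end of the path and then a C9-C5 distance of 1.75 Å at the transition state. At the bromine the calculation has an N3-Br4 distance of 1.96 Å at the reactant end of the path and an N3-Br4 distance of 2.63 Å at the transition state. The forecast of 2.45 Å for N3-Br4 came out 0.18 Å too short.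

On to the charges. The bromine carries a charge of -0.11 e on Br4 at the reactant end of the path and then a charge of -0.75 e on Br4 at the transition state. The nitrogen carries a charge of -0.58 e on N3 at the reactant end of the path and then a charge of -0.34 e on N3 at the transition state.

How far has each bond come? The saddle point has a bond order of 0.30 for C9-N3, a bond order of 0.55 for C9-C5 and a bond order of 0.28 for N3-Br4. Around the carbonyl carbon stand a bond order of 1.76 for C5-N3 and a bond order of 1.61 for C5-O1. The bond order of N3-Br4 at the transition state, 0.28, is smaller than that of C9-C5, 0.55. Measured as progress, C9-N3 has covered 29% of the way to its product bond order at the transition state. C9-C5 has covered 42% of the way to its product bond order, and N3-Br4 has covered 70% of the way to its product bond order. Against the forecaster's guess of a balance with C9 about midway, bond breaking runs ahead of bond forming, and C9 is still nearer to C5 than to N3. Along the path N3-Br4 changes before C9-N3. On average the three forming and breaking bonds stand at 47% of their change in bond order at the transition state. The blind forecast that the transition state would be central holds: the transition state is central.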